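`C[CH:7](C)[C:9](N)=[C:6](N)[NH2:3]`

A: C7 carries two methyl groups and the hydrogen H7, and it is bonded to C9, which bears an amino group. C9 is double-bonded to C6, which bears an amino group and the nitrogen N3, and N3 holds H3 as one of its two hydrogens. The reaction as drawn is `C[CH:7](C)[C:9](N)=[C:6](N)[NH2:3]>>[H]/[N:3]=[C:6](\N)[C:9](N)=[C:7](C)C.[H][H]`.

B: What has to change between the two sides?

A: H3-H7 forms as a new bond, C7-H7 breaks and N3-H3 breaks. C7-C9 rises to a double bond, C9-C6 drops to a single bond and C6-N3 rises to a double bond. The two hydrogens leave as `[H][H]`, and `[H]/N=C(\N)C(N)=C(C)C` remains.

B: And the saddle point between them?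

A: At the saddle point the reacting atoms form a ring of six atoms: H7, C7, C9, C6, N3 and H3. That saddle point and the minima on both sides were optimised at B3LYP-D3(BJ)/def2-SVP, in the gas phase.

B: Two things are open, then. How high is the barrier at the level of those geometries, and how far does the number differ at other levels, taken as single points on the same structures?

A: Barriers are counted from the minimum at the reactant end of the path; unless something else is named they are given in electronic energy, in the gas phase, at B3LYP-D3(BJ)/def2-SVP. The calculation gives this step a barrier in electronic energy above the minimum at the reactant end of the path at B3LYP-D3(BJ)/def2-SVP in the gas phase that comes to 53.0 kcal/mol. Between the two ends it has a reaction energy in electronic energy between the minima at the two ends of the path at B3LYP-D3(BJ)/def2-SVP in the gas phase that comes to 20.7 kcal/mol.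

B: And the first single point on those structures? What does it say about both quantities?

A: For the climb it has a barrier in electronic energy above the minimum at the reactant end of the path at B3LYP/def2-SVP//B3LYP-D3(BJ)/def2-SVP in the gas phase that comes to 55.3 kcal/mol. For the two ends it has a reaction energy in electronic energy between the minima at the two ends of the path at B3LYP/def2-SVP//B3LYP-D3(BJ)/def2-SVP in the gas phase that comes to 20.5 kcal/mol. In electronic energy in the gas phase, the change from B3LYP-D3(BJ)/def2-SVP to B3LYP/def2-SVP//B3LYP-D3(BJ)/def2-SVP raises the barrier, counted from the minimum at the reactant end of the path, by 2.2 kcal/mol.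

B: Now another functional and another basis set in the name: what about M06-2X/def2-TZVP?

A: This single point yields a barrier in electronic energy above the minimum at the reactant end of the path at M06-2X/def2-TZVP//B3LYP-D3(BJ)/def2-SVP in the gas phase that comes to 60.8 kcal/mol. The two ends stand apart by a reaction energy in electronic energy between the minima at the two ends of the path at M06-2X/def2-TZVP//B3LYP-D3(BJ)/def2-SVP in the gas phase that comes to 22.9 kcal/mol. In electronic energy in the gas phase, the change from B3LYP-D3(BJ)/def2-SVP to M06-2X/def2-TZVP//B3LYP-D3(BJ)/def2-SVP raises the barrier, counted from the minimum at the reactant end of the path, by 7.8 kcal/mol.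

B: That leaves one more single point. What does it give?

A: Here the calculation arrives at a barrier in electronic energy above the minimum at the reactant end of the path at ωB97M-V/def2-TZVP//B3LYP-D3(BJ)/def2-SVP in the gas phase that comes to 60.3 kcal/mol. The two ends stand apart by a reaction energy in electronic energy between the minima at the two ends of the path at ωB97M-V/def2-TZVP//B3LYP-D3(BJ)/def2-SVP in the gas phase that comes to 23.4 kcal/mol. In electronic energy in the gas phase, the change from B3LYP-D3(BJ)/def2-SVP to ωB97M-V/def2-TZVP//B3LYP-D3(BJ)/def2-SVP raises the barrier, counted from the minimum at the reactant end of the path, by 7.3 kcal/mol.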